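`CC(C)/[CH:9]=[S+:1]/[O-:3].C[Si](C)(C)[C:5]#[CH:8]>>CC(C)[C@@H:9]1[S:1][O:3][C:5]([Si](C)(C)C)=[CH:8]1`

`CC(C)/[CH:9]=[S+:1]/[O-:3].CC(C)(C)[C:5]#[CH:8]>>CC(C)[C@H:9]1[S:1][O:3][C:5](C(C)(C)C)=[CH:8]1`

The two reactions drawn here belong to one class: read from left to right, each is a 1,3-dipolar cycloaddition of a sulfine (a thiocarbonyl oxide) to an alkyne.

Only the group on C5 differs: the trimethylsilyl member carries trimethylsilyl there, joined through silicon, and the tert-butyl member carries tert-butyl, joined through a quaternary carbon. Everything else is shared. The sulfine is the same molecule in both: isopropyl on C9, a C9-S1 double bond and O3 on S1, with the formal positive charge on sulfur and the negative one on oxygen. The alkyne is terminal in both: C8 holds a hydrogen, C5 holds the varied group, and a triple bond joins the two. Note for later: two bonds form, C9-C8 and O3-C5, so the carbon and oxygen ends of the sulfine each close onto one alkyne carbon. C9-S1 drops to a single bond and C8-C5 drops to a double bond. The drawing has no bond that breaks. The varied group therefore sits directly on a reacting atom, C5, the one that gains the bond to O3. Each product is a neutral five-membered ring running C9, S1, O3, C5, C8, with its one double bond between C8 and C5 and with C9 as a stereocentre bearing the isopropyl group.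

Gaps of 1.0 kcal/mol or less are left uncalled; the numbers compared are electronic energies at B3LYP-D3(BJ)/def2-SVP; either member's barrier starts from the separated molecules; one set of geometries, from the gas phase, serves both media.

The trimethylsilyl member's barrier stands at 6.3 kcal/mol and the tert-butyl member's at 8.5 kcal/mol in the gas phase: the trimethylsilyl member has the lower one, by 2.2 kcal/mol.

For the trimethylsilyl member the barrier in a conductor-like polarizable continuum model of acetonitrile is 9.6 kcal/mol, for the tert-butyl member it is 11.8 kcal/mol, a gap of 2.2 kcal/mol with the trimethylsilyl member as the lower.

Between the gas phase and the conductor-like model of acetonitrile the two barriers move by +3.3 kcal/mol (the trimethylsilyl member) and +3.3 kcal/mol (the tert-butyl member); the gap, the tert-butyl member's barrier less the trimethylsilyl member's, stays at +2.2 kcal/mol: no move, to the tenth.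

For the 562 pairs counted in this class, which 457 reactions make up, 3.0 kcal/mol is the median size of a barrier's move and 0.4 kcal/mol that of a gap's; eight of ten gaps move by 1.0 kcal/mol or less; among the 276 pairs with a called gap in the gas phase the order is the same in the conductor-like model of acetonitrile for 221, the other way round for 1 and too close to call for 54; the count holds this pair too.

With a further pair of the class in view, the gap in the conductor-like model of acetonitrile is estimated as the gap in the gas phase, plus or minus 1.0 kcal/mol in eight cases of ten; a barrier by itself moves by 3.0 kcal/mol in the median, at least twice as far as a gap (0.4 kcal/mol); these numbers are on the change of medium alone, not on how true the continuum model is.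

Worked on this pair: a move of 0.0 kcal/mol, within the 1.0 kcal/mol that eight of ten keep; and the order stands: the lower barrier is the trimethylsilyl member's in the gas phase and in the conductor-like model of acetonitrile.

How often such an estimate holds was counted on some computed cases of the class; for further cases it may hold less often.

The def2-SVP basis is too small for the bonds of oxidised sulfur. B3LYP-D3(BJ)/def2-SVP puts the gas-phase barriers too low: on the same geometries ωB97M-V/def2-TZVP gives 18.6 kcal/mol for the trimethylsilyl member and 19.9 kcal/mol for the tert-butyl member.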